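Which groups sit on or next to the reacting atoms of `COc1ccccc1[N:8]=[N+:2]=[N-:7].C[C:3]#[C:4]Br>>COc1ccccc1-[n:8]1[n:2][n:7][c:4](Br)[c:3]1C`? As drawn, from left to right, this step is a 1,3-dipolar cycloaddition of an azide to an alkyne.

The azide is a benzene ring with two substituents on neighbouring ring carbons: a methoxy group and a chain of three nitrogens. N8 is the nitrogen bonded to the ring, so the methoxy group stands on the ring carbon next to the one that bears N8. N2 is the middle nitrogen and carries the formal positive charge. N7 is the end nitrogen, carries the formal negative charge and bears no further group.

What does the alkyne bring? Its two reacting carbons are C3 and C4, joined by a triple bond, and neither bears hydrogen. C3 bears a methyl group and C4 bears a bromine atom.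

Which atoms are joined? Two bonds form, and each links an end of the azide to a carbon of the alkyne. N8-C3 joins the nitrogen that bears the aryl ring to the carbon that bears the methyl group. N7-C4 joins the end nitrogen to the carbon that bears bromine. Nothing leaves, and every atom of both molecules stands in the product.

What is new in the product? It holds a five-membered ring of three nitrogens and two carbons, and the formal charges of the azide are gone. The aryl ring, the methyl group and the bromine atom are now substituents on that ring.

Geometries from B3LYP-D3(BJ)/def2-SVP; on them electronic energies in the gas phase, barriers from the separated molecules.

From B3LYP-D3(BJ)/def2-SVP to ωB97M-V/def2-TZVP this step's barrier goes from 15.5 kcal/mol to 19.9 kcal/mol: by +4.4 kcal/mol. Eight of ten of the 131 steps of its class computed alike show a move between +5.1 kcal/mol and +6.7 kcal/mol, with a median of +5.8 kcal/mol: this step lies under the lower end of that span. The barrier at B3LYP-D3(BJ)/def2-SVP with the class's median added came within 0.9 kcal/mol of the barrier at ωB97M-V/def2-TZVP in eight of ten or more of these steps: allow for as much on a next step of the class. On this step itself 15.5 kcal/mol with the median added gives 21.3 kcal/mol, 1.4 kcal/mol from the 19.9 kcal/mol at ωB97M-V/def2-TZVP: outside that allowance; taken as it is, the barrier at B3LYP-D3(BJ)/def2-SVP misses that at ωB97M-V/def2-TZVP by 4.4 kcal/mol; this step is one of the 131 steps counted.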